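`C=C[C:1]#[N+:8][O-:5].COC(=O)[C:6](OC(C)=O)=[CH2:4]`

Five atoms, C1, N8, O5, C4 and C6, make up the ring in which the bonds change, in `C=C[C:1]#[N+:8][O-:5].COC(=O)[C:6](OC(C)=O)=[CH2:4]>>C=C[C:1]1=[N:8][O:5][CH2:4][C@@:6]1(OC(C)=O)C(=O)OC`. As drawn, from left to right, this step is a 1,3-dipolar cycloaddition of a nitrile oxide to an alkene. In the drawing, two bonds form, C1-C6 and O5-C4. The alkene carbon C6 already carries the acetate group and the methyl ester, and C6-C4 drops to a single bond, while C1-N8 drops from a triple to a double bond. The vinyl group on C1 stays out of the ring.

How high is the way to this ring? In which kind of energy is that height counted, and from which starting point? Does one saddle point carry one number or several?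

To keep the count straight, what follows is electronic energy at ωB97M-V/def2-TZVP on geometries from B3LYP-D3(BJ)/def2-SVP in the gas phase wherever nothing else is named, with each barrier counted from the separated molecules. On that footing the calculation gives the step a barrier of 12.6 kcal/mol in electronic energy above the separated molecules at ωB97M-V/def2-TZVP//B3LYP-D3(BJ)/def2-SVP in the gas phase. The zero-point correction brings us to a barrier of 13.3 kcal/mol in electronic energy with zero-point energy above the separated molecules at ωB97M-V/def2-TZVP//B3LYP-D3(BJ)/def2-SVP in the gas phase. Enthalpy comes next, with a barrier of 12.9 kcal/mol in enthalpy above the separated molecules at ωB97M-V/def2-TZVP//B3LYP-D3(BJ)/def2-SVP in the gas phase.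

Next comes the quantity that ties a barrier to a rate at a given temperature. The harmonic treatment puts it at a barrier of 26.0 kcal/mol in free energy (harmonic, 1 atm) above the separated molecules at ωB97M-V/def2-TZVP//B3LYP-D3(BJ)/def2-SVP in the gas phase. Handling the low modes after Grimme gives a barrier of 26.9 kcal/mol in free energy (low modes after Grimme, 1 atm) above the separated molecules at ωB97M-V/def2-TZVP//B3LYP-D3(BJ)/def2-SVP in the gas phase. Now the standard state changes from a pressure to a concentration. The harmonic treatment then shows a barrier of 24.1 kcal/mol in free energy (harmonic, 1 M) above the separated molecules at ωB97M-V/def2-TZVP//B3LYP-D3(BJ)/def2-SVP in the gas phase. With the low modes after Grimme, the figure is a barrier of 25.0 kcal/mol in free energy (low modes after Grimme, 1 M) above the separated molecules at ωB97M-V/def2-TZVP//B3LYP-D3(BJ)/def2-SVP in the gas phase.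

The two partners also form a complex, and that minimum is a starting point of its own. From there the calculation shows a barrier of 18.8 kcal/mol in electronic energy above the complex of the two partners at ωB97M-V/def2-TZVP//B3LYP-D3(BJ)/def2-SVP in the gas phase. The free energy from that same start comes out as a barrier of 21.2 kcal/mol in free energy (harmonic, 1 M) above the complex of the two partners at ωB97M-V/def2-TZVP//B3LYP-D3(BJ)/def2-SVP in the gas phase.

How far apart do the two zeros lie? Counted from the complex of the two partners the barrier in electronic energy at B3LYP-D3(BJ)/def2-SVP in the gas phase is 8.8 kcal/mol higher than counted from the separated molecules. Keep basis-set superposition in mind: with a double-zeta basis, partners that sit close use each other's basis functions, so the complex and the saddle point both come out a few kcal/mol too low relative to the separated molecules.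

Where does the step lead? It ends at the ring product `C=CC1=NOC[C@@]1(OC(C)=O)C(=O)OC`. The step has a -31.3 kcal/mol reaction energy in electronic energy between the minima at the two ends of the path at B3LYP-D3(BJ)/def2-SVP in the gas phase. The step shows a -40.5 kcal/mol reaction energy in electronic energy between the minima at the two ends of the path at ωB97M-V/def2-TZVP//B3LYP-D3(BJ)/def2-SVP in the gas phase.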